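How close do the two reacting carbons stand at the saddle point, and how high is the barrier there? I write the reaction down: `c1(ccc(C(=O)[C@@H]2CCC[CH:9]2)cc1)-c1ccc(cc1)NC(=O)Nc1ccc(cc1)C(F)(F)F.C([CH:7]=[CH2:6])#N>>c1(-c2ccc(NC(=O)Nc3ccc(C(F)(F)F)cc3)cc2)ccc(C(=O)[C@@H]2CCC[C@H:9]2[CH2:6][CH:7]C#N)cc1`. What happens here is an addition of a carbon radical to an alkene bearing an acceptor group.

I read the substrate. C9 is a carbon of a five-membered ring. It carries one hydrogen and an unpaired electron. The ring carbon bonded to C9 carries the ketone. Beyond the ketone come two linked benzene rings, then a urea, then a benzene ring with a trifluoromethyl group. Now the acrylonitrile. C6 is its methylene end. C7 carries the cyano group.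

I settle what has to change. One bond forms: C9-C6. Nothing breaks. C6-C7 becomes single. In the product, the unpaired electron sits on C7.

Two questions remain on the geometry. How long is the new bond at the transition state? And how much has the alkene bond stretched at that point?

I take the new bond now. The transition state has C9-C6 at 2.29 Å at the transition state, against a C9-C6 distance of 1.54 Å at the path's end. I turn to the alkene bond and set three pictures side by side: a C6-C7 distance of 1.33 Å at the start of the path, a C6-C7 distance of 1.36 Å in the transition state and a C6-C7 distance of 1.49 Å at the path's product end.

That settles the geometry. Now for the energy: values are gas-phase electronic energy, measured from the two partners' complex. The source of both geometries and energies is the neural network potential OrbMol v2.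

How high is the climb? I get a barrier that comes to 4.4 kcal/mol. One question is left: where does the step finish? In the calculation it comes out with a reaction energy that comes to -28.0 kcal/mol from the first minimum to the last. Just one starting conformer and arrangement of the partners was followed. The potential was built to copy ωB97M-V/def2-TZVPD.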